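The first thought on seeing `[F:7][C:9][F:8].CC[C:4]#[C:5]OC(C)C>>CC[C:4]1=[C:5](OC(C)C)[C:9]1([F:7])[F:8]` would be that the barrier should depend on how well the empty orbital on C9 meets the filled pi system of the triple bond. The forecaster thought that the two fluorine atoms would resist giving up the lone-pair density donated into that orbital. The step drawn here, read from left to right, is an addition of a singlet carbene to an alkyne (a cyclopropene forms). Partner A is `[F:7][C:9][F:8]`, which bears F7, F8 and C9, and partner B is `CC[C:4]#[C:5]OC(C)C`, which bears C4 and C5. The ethyl group stands on C4 and the alkoxy group on C5. Two bonds form, C9-C4 and C9-C5. The product is drawn with a three-membered ring.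

The forecaster reasoned that the alkoxy group on C5 would push electron density through the triple bond. C4 should then be the more nucleophilic end of the alkyne. An electrophilic carbene should lean toward that end, so the forecaster expected C9-C4 to be already short at the transition state and C9-C5 to be still long. The forecaster judged that a stabilized carbene and an electron-rich alkyne should keep the intrinsic barrier down, but was mistaken about the carbene, since stabilizing a carbene raises its barrier to addition. Alkynes should also react less readily toward carbenes than comparable alkenes would. The entropy cost and the partial loss of the fluorine conjugation were expected to add to the free energy, and the forecaster guessed a figure counted from the weakly bound complex. Both new bonds should remain long relative to their lengths in the ring, and the triple bond should stretch only slightly, so the transition state was expected to be early.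

Here the level is ωB97M-V/def2-TZVP//B3LYP-D3(BJ)/def2-SVP in the gas phase, energies are told in free energy (low modes after Grimme, 1 atm) and a barrier is measured from the complex of the two partners, save where something else is named. The path runs in one stage. For the height of the climb the calculation gives an 8.8 kcal/mol barrier in free energy (low modes after Grimme, 1 atm) above the complex of the two partners at ωB97M-V/def2-TZVP//B3LYP-D3(BJ)/def2-SVP in the gas phase. The blind forecast of 10.0 kcal/mol for the barrier in free energy (low modes after Grimme, 1 atm) above the complex of the two partners at ωB97M-V/def2-TZVP//B3LYP-D3(BJ)/def2-SVP in the gas phase lies 1.2 kcal/mol over the calculated value and counts as a hit.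

The geometry of the saddle point comes next. The optimised structure has C9-C4 at 2.49 Å at the transition state. The forecast of 2.15 Å for C9-C4 is 0.34 Å shorter than the calculated value. The same structure has C9-C5 at 2.06 Å. The forecast of 2.60 Å for C9-C5 is 0.54 Å longer than the calculated value. C9-C5 at the transition state, 2.06 Å, is shorter than C9-C4, 2.49 Å. The blind forecast that C9-C4 would be the shorter of the two does not hold. The product has C9-C4 at 1.46 Å at the product end of the path and C9-C5 at 1.44 Å. The step as a whole carries a -50.9 kcal/mol reaction energy in free energy (low modes after Grimme, 1 atm) between the minima at the two ends of the path at ωB97M-V/def2-TZVP//B3LYP-D3(BJ)/def2-SVP in the gas phase.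

The frontier orbitals are the next question. The calculation places the HOMO of partner B at -6.1 eV at B3LYP-D3(BJ)/def2-SVP and the LUMO of partner A at -2.4 eV at B3LYP-D3(BJ)/def2-SVP. The gap from the HOMO of partner A to the LUMO of partner B at B3LYP-D3(BJ)/def2-SVP, 9.5 eV, is larger than the gap from the HOMO of partner B to the LUMO of partner A at B3LYP-D3(BJ)/def2-SVP, 3.7 eV. The cost of reshaping the two molecules is a separate matter: the electronic distortion energy of partner A at B3LYP-D3(BJ)/def2-SVP in the gas phase, 0.9 kcal/mol, is smaller than that of partner B, 5.5 kcal/mol. Set against this cost stands an electronic interaction energy of -9.2 kcal/mol between the two distorted partners at the transition state at B3LYP-D3(BJ)/def2-SVP in the gas phase.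

For charge and bond order, the bond orders are of Wiberg's kind, in the IAO basis and the charges are IAO charges, at B3LYP-D3(BJ)/def2-SVP. Partner B has given up 0.17 e of charge at the transition state, and partner A has taken up 0.17 e of charge at the transition state. The saddle point shows a bond order of 0.28 for C9-C4 at the transition state and a bond order of 0.33 for C9-C5. The old multiple bond still carries a bond order of 2.32 for C4-C5. C9-C4 stands at 24% of its change in bond order, and C9-C5 stands at 30% of its change in bond order. On average the two forming bonds stand at 27% of their change in bond order, and the calculation assigns a synchronicity of 0.89 at the transition state. The blind forecast that the transition state would be early holds: the saddle point is early.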